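Which bonds change in `CC(C)(C)[C:7](/[CH:5]=[N:8]/C)=[CH:9]/[O:6][C:2](C)=O>>CC(C)(C)/[C:7](=[CH:5]/[N:8](C)[C:2](C)=O)[CH:9]=[O:6]`, and what does the calculation make of the step?

As drawn, from left to right, this step is a 1,5-shift of an acyl group from oxygen to nitrogen.

The bond to be made is N8-C2, and the bond to be broken is O6-C2. C2 is the carbonyl carbon of an acetyl group. On the left stands an open-chain molecule with an imine at one end, whose nitrogen N8 carries a methyl group, and an enol acetate at the other, whose oxygen O6 carries the acetyl group. A chain of five atoms, N8, C5, C7, C9 and O6, links the two ends, and a tert-butyl group sits on C7, in the middle of that chain. On the right stands an isomer of that molecule, with an amide at one end, where N8 holds the acetyl group, and an aldehyde at the other, where O6 is the carbonyl oxygen on C9. Along the chain, N8-C5 drops to a single bond, C5-C7 rises to a double bond, C7-C9 drops to a single bond, and C9-O6 rises to a double bond.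

Geometries, harmonic frequencies and energies are all computed at B3LYP-D3(BJ)/def2-SVP in the gas phase; the two reaction energies told here are taken between the reactant and the product, each at its lowest located minimum, as the product side's energy less the reactant side's; in this class one molecule becomes another; 298.15 K, every species an ideal gas at 1 atm. In electronic energy the reaction energy is -6.2 kcal/mol, in free energy -5.4 kcal/mol: this step's correction comes to +0.8 kcal/mol. +0.6 kcal/mol is the entropy term by itself: with the count of molecules unchanged, translation carries over and rotation nearly so; beside the entropy term stands +0.2 kcal/mol of zero-point energy and thermal enthalpy. Over all 14,077 computed steps in which one molecule becomes another, whatever their class, none larger than 26 non-hydrogen atoms, the corrections have their median at 0.0 kcal/mol; -1.7 kcal/mol to +2.8 kcal/mol holds four in five; without a class to go by, the estimate is the electronic reaction energy itself, give or take 2.8 kcal/mol. Within the class, over 156 counted steps, the correction has its median at +1.4 kcal/mol; +0.5 kcal/mol to +2.4 kcal/mol holds four of five; this step's own correction lies inside that range. On a further step of the class the estimate of the reaction energy in free energy is its electronic reaction energy plus 1.4 kcal/mol, give or take 1.0 kcal/mol, as far as that range reaches from the median; neither margin says how accurate a reaction energy is at this level: each measures the spread of the correction. On this step the coarser rule adds nothing: -6.2 kcal/mol against -5.4 kcal/mol computed, 0.8 kcal/mol apart, inside the coarser rule's margin of 2.8 kcal/mol. The class's rule on this step: -6.2 kcal/mol plus 1.4 kcal/mol gives -4.8 kcal/mol, 0.6 kcal/mol from the computed -5.4 kcal/mol, inside the class's margin of 1.0 kcal/mol; here the class's rule comes nearer.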